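In the ketene `C[C:5](F)=[C:9]=O`, C5 carries a methyl group and a fluorine atom, and C9 carries the oxygen atom. In the partner `C[C:3]1=[CH:1]C1`, a three-membered ring with one double bond, C3 bears a methyl group and C1 a hydrogen atom. The labelled reaction is `C[C:5](F)=[C:9]=O.C[C:3]1=[CH:1]C1>>C[C@:5]1(F)[C:9](=O)[C@H:1]2C[C@@:3]12C`. C5-C3 forms and C9-C1 forms, so a four-membered ring closes onto the three-membered one. C5-C9 drops to a single bond, and C1-C3 drops to a single bond as well. The product `C[C@:5]1(F)[C:9](=O)[C@H:1]2C[C@:3]21C` keeps the carbonyl group at C9.

The forecaster reasoned that the fluorine atom would make the ketene a stronger electrophile and should speed the attack. It reasoned further that opening the ring double bond should release energy stored in the small ring. The barrier was therefore expected to lie below that of a ketene with an ordinary alkene. For the reaction energy the forecaster argued that exchanging two pi bonds for two sigma bonds should already release energy, and that the ring relief should add to it.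

A convention is needed at this point: unless something else is named, an energy here is an electronic energy at ωB97M-V/def2-TZVP on geometries from B3LYP-D3(BJ)/def2-SVP in the gas phase, and a barrier is counted from the separated molecules. The climb to the saddle point comes out as a 10.3 kcal/mol barrier in electronic energy above the separated molecules at ωB97M-V/def2-TZVP//B3LYP-D3(BJ)/def2-SVP in the gas phase. Concerning this height, the blind forecast of 14.0 kcal/mol for the barrier in electronic energy above the separated molecules at ωB97M-V/def2-TZVP//B3LYP-D3(BJ)/def2-SVP in the gas phase came out 3.7 kcal/mol too high. Across the whole step the calculation finds a reaction energy of -70.1 kcal/mol in electronic energy between the separate, relaxed molecules of the two sides at ωB97M-V/def2-TZVP//B3LYP-D3(BJ)/def2-SVP in the gas phase. The blind forecast of -47.0 kcal/mol for the reaction energy in electronic energy between the separate, relaxed molecules of the two sides at ωB97M-V/def2-TZVP//B3LYP-D3(BJ)/def2-SVP in the gas phase came out 23.1 kcal/mol too high.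

The same saddle point can be quoted from another zero. The two partners form a complex on their way to each other, and from there the result is a 13.5 kcal/mol barrier in electronic energy above the complex of the two partners at ωB97M-V/def2-TZVP//B3LYP-D3(BJ)/def2-SVP in the gas phase. At the level of the geometries themselves, counted from the complex of the two partners the barrier in electronic energy at B3LYP-D3(BJ)/def2-SVP in the gas phase is 5.4 kcal/mol higher than counted from the separated molecules. One caution: in a basis of this size each partner borrows the other's basis functions once the two are close, which lowers the complex and the transition state by a few kcal/mol against the separated molecules (basis-set superposition).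

The level of theory is the next thing to vary: keeping the structures of the saddle point and of the minima on both sides as B3LYP-D3(BJ)/def2-SVP gave them, the barrier in electronic energy above the separated molecules in the gas phase is 4.7 kcal/mol at B3LYP-D3(BJ)/def2-SVP, 6.8 kcal/mol at M06-2X/6-31G(d), 11.3 kcal/mol at ωB97X-D/def2-TZVP and 10.3 kcal/mol at ωB97M-V/def2-TZVP. As for the shifts, set against B3LYP-D3(BJ)/def2-SVP, M06-2X/6-31G(d)//B3LYP-D3(BJ)/def2-SVP raises the barrier, counted from the separated molecules, by 2.1 kcal/mol, both in electronic energy in the gas phase. Likewise, set against B3LYP-D3(BJ)/def2-SVP, ωB97X-D/def2-TZVP//B3LYP-D3(BJ)/def2-SVP raises the barrier, counted from the separated molecules, by 6.5 kcal/mol, both in electronic energy in the gas phase.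

The medium comes at the end. For acetonitrile, going from the gas phase to a conductor-like polarizable continuum model of acetonitrile at B3LYP-D3(BJ)/def2-SVP, in electronic energy, lowers the barrier, counted from the separated molecules, by 1.8 kcal/mol. With the other model of that solvent, going from the gas phase to the SMD (solvation model based on density) continuum model of acetonitrile at B3LYP-D3(BJ)/def2-SVP, in electronic energy, lowers the barrier, counted from the separated molecules, by 1.4 kcal/mol. For toluene, going from the gas phase to a conductor-like polarizable continuum model of toluene at B3LYP-D3(BJ)/def2-SVP, in electronic energy, moves the barrier, counted from the separated molecules, by 1.0 kcal/mol, which counts as about the same. Finally, going from the gas phase to the SMD (solvation model based on density) continuum model of toluene at B3LYP-D3(BJ)/def2-SVP, in electronic energy, moves the barrier, counted from the separated molecules, by 0.3 kcal/mol, which counts as about the same.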